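The forecaster in this case saw structures and no numbers: the two molecules, the product and the bonds that change, and nothing from the calculation itself. The reaction as drawn runs `O=c1o[c:1](-c2ccccc2)[cH:6][cH:3][cH:7]1.CC(=O)[C:5]#[CH:2]>>CC(=O)[C:5]1=[CH:2][C@@H:7]2C(=O)O[C@@:1]1(c1ccccc1)[CH:6]=[CH:3]2`. The step drawn here, read from left to right, is a Diels-Alder reaction of a 2-pyrone with an alkyne. Partner A is `O=c1[cH:7][cH:3][cH:6][c:1](-c2ccccc2)o1`, which bears C1, C3, C6 and C7, and partner B is `[CH:2]#[C:5]C(C)=O`, which bears C2 and C5.

The drawing alone fixes a good deal. Partner A is a six-membered ring of five carbons and one oxygen. C1 carries the phenyl group and is bonded to the ring oxygen, C7 is bonded to the ring's carbonyl carbon, and C6 and C3 lie between C1 and C7 on the other side of the ring. In partner B, C5 carries the acetyl group and C2 is the terminal carbon of the triple bond. Two bonds form, C7-C2 and C1-C5. In the product the carbonyl carbon and the ring oxygen remain as a bridge between C7 and C1, C6-C1 and C7-C3 drop to single bonds, and C3-C6 rises to a double bond. C2 and C5 end up joined by a double bond that bears the acetyl group at C5.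

From these structures the forecaster reasoned that the ring oxygen should enrich C1 (a mistake, since the end of the diene that it enriches is C7) and that the acetyl group should leave C2 the poorest site of the alkyne. To the forecaster, on that mistaken view of C1, the natural polar pairing would have joined C1 to C2, and the drawn pairing would work against that polarization. The forecaster expected a raised barrier from this supposed mismatch. It also expected a cost from bringing the phenyl and acetyl groups together at one terminus and from losing the stabilization of the pyrone. The forecaster reasoned that the open terminal carbon C2 should bond readily to C7. It expected C7-C2 to be the shorter of the two partial bonds and C1-C5 to be the longer. The forecaster pictured a central transition state, one that would resemble neither the reactants nor the product.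

The saddle point located in the calculation has a single imaginary frequency of 462i cm-1. Of the stretching of the two forming bonds in the imaginary mode, C7-C2 makes up 90%. The optimised structure has C7-C2 measuring 1.93 Å at the transition state. The forecast of 2.15 Å for C7-C2 came out 0.22 Å too long. At the other terminus the structure has C1-C5 measuring 2.67 Å. The forecast of 2.50 Å for C1-C5 came out 0.17 Å too short. The path ends with C7-C2 measuring 1.51 Å at the product end of the path and C1-C5 measuring 1.55 Å.

Next comes the electronic side of the same structure, where the bond orders are of Wiberg's kind, in the IAO basis and the charges are IAO charges, at B3LYP-D3(BJ)/def2-SVP. The two new connections carry a bond order of 0.50 for C7-C2 at the transition state and a bond order of 0.16 for C1-C5. Within the ring of partner A the computed values are a bond order of 1.48 for C3-C6, a bond order of 1.28 for C7-C3 and a bond order of 1.36 for C6-C1. The former triple bond of partner B carries a bond order of 2.34 for C2-C5. Measured against the whole path, C7-C2 stands at 50% of its change in bond order, and C1-C5 stands at 17% of its change in bond order. The two forming bonds are related by a synchronicity of 0.50 at the transition state. On average the two forming bonds stand at 33% of their change in bond order at the transition state. As to the place of the saddle point along the path, the blind forecast that the transition state would be central does not hold: the saddle point is early. The path has a single stage.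

Turning to the energies, unless something else is named, an energy here is an electronic energy at ωB97M-V/def2-TZVP on geometries from B3LYP-D3(BJ)/def2-SVP in the gas phase, and a barrier is counted from the separated molecules. One part of the climb can be divided between the two molecules and their contact: the 16.0 kcal/mol of electronic energy to distort partner A, the 12.9 kcal/mol of electronic energy to distort partner B and the electronic interaction energy of -17.8 kcal/mol between them add up to the barrier of 11.1 kcal/mol in electronic energy above the separated molecules at B3LYP-D3(BJ)/def2-SVP in the gas phase. The whole step comes with a -37.6 kcal/mol reaction energy in electronic energy between the separate, relaxed molecules of the two sides at ωB97M-V/def2-TZVP//B3LYP-D3(BJ)/def2-SVP in the gas phase. To get there the system passes a barrier in electronic energy above the separated molecules at ωB97M-V/def2-TZVP//B3LYP-D3(BJ)/def2-SVP in the gas phase that comes to 17.6 kcal/mol. The blind forecast of 25.0 kcal/mol for the barrier in electronic energy above the separated molecules at ωB97M-V/def2-TZVP//B3LYP-D3(BJ)/def2-SVP in the gas phase came out 7.4 kcal/mol too high.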